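Before thinking about any energy, look at what sits on the carbons that matter. Here is the isopropyl member as drawn: `CC(C)/[CH:3]=[N+:7](/C)[CH2-:5].C[C:1]#[CH:2]>>CC(C)[C@@H:3]1[N:7](C)[CH2:5][CH:2]=[C:1]1C`. On the left stands a three-atom chain of C3, N7 and C5. N7 carries a methyl group and a formal positive charge. C5 is a methylene end with a formal negative charge, and it has nothing else on it. C3 is joined to N7 by a double bond and carries one hydrogen and the isopropyl group. On the right stands propyne, `[CH:2]#[C:1]C`, in which C1 bears the methyl group and C2 bears a hydrogen.

Two bonds form, C3-C1 and C5-C2, and the product `C[C:1]1=[CH:2][CH2:5][N:7](C)[C@H:3]1C(C)C` is a five-membered ring of C3, N7, C5, C2 and C1. C1-C2, a triple bond in propyne, is drawn as a double bond in the ring, and C3-N7, a double bond in the chain, is drawn as a single bond. N7 is drawn neutral in the product, with its methyl group still on it. C3 and C1 are now bonded, so the group on C3 and the methyl group on C1 sit on neighbouring ring atoms.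

All four members share this frame. N7 with its methyl group, the methylene end and propyne stay the same throughout, and the one change is the group on C3. Three members carry a benzene ring there: `[CH2-:5]/[N+:7](C)=[CH:3]\c1ccc([N+](=O)[O-])cc1` with a nitro group at the para position, `[CH2-:5]/[N+:7](C)=[CH:3]\c1ccc(F)cc1` with a fluorine at the para position, and `[CH2-:5]/[N+:7](C)=[CH:3]\c1ccccc1` with plain hydrogen in that place. In those three a ring carbon is bonded straight to C3, and the fluorine or the nitro group stands opposite that link on the ring. The isopropyl member `[CH2-:5]/[N+:7](C)=[CH:3]\C(C)C` stands apart, with a saturated carbon bearing two methyl groups bonded to C3. So the drawings give one alkyl member and three aryl members, and the varied group in each sits on C3, at one end of the chain. No atom of that group is itself a reacting atom.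

The forecaster reasoned that the main interaction would run from the filled orbital of the chain into the empty orbital of propyne. It reasoned that two things would set the barrier: how high that filled orbital sat, and how much stabilization the chain would give up as its ends bent toward the alkyne. The forecaster expected that the isopropyl member would have the lowest barrier, because a plain alkyl group would spread no negative charge and would leave little conjugation to give up. The forecaster expected that a benzene ring on C3 would conjugate with the chain and make bending at C3 dearer, which would put the phenyl member next. The forecaster reasoned that a para fluorine would pull electrons a little more than it gave them back, and that this would put the 4-fluorophenyl member slightly above phenyl. The forecaster judged that the nitro group would give the lowest-lying filled orbital and the most delocalization to lose, so the 4-nitrophenyl member should have the highest barrier.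

Time for energies. Unless the sentence names something else, read every energy as electronic energy at ωB97M-V/def2-TZVP on geometries from B3LYP-D3(BJ)/def2-SVP in the gas phase and every barrier as measured from the separated molecules. The blind forecast that the barriers would rise in the order the isopropyl member, the phenyl member, the 4-fluorophenyl member and the 4-nitrophenyl member stays open: the calculation does not settle it: in rising order of the barrier in electronic energy above the separated molecules at ωB97M-V/def2-TZVP//B3LYP-D3(BJ)/def2-SVP in the gas phase: the isopropyl member, 3.7 kcal/mol, and the phenyl member, 3.8 kcal/mol, and the 4-fluorophenyl member, 3.9 kcal/mol, and the 4-nitrophenyl member, 4.3 kcal/mol, about the same. Across the four members the calculation has a range of 0.6 kcal/mol between the lowest and the highest value of the barrier in electronic energy above the separated molecules at ωB97M-V/def2-TZVP//B3LYP-D3(BJ)/def2-SVP in the gas phase in the series. The second set of barriers on hand gives a range of 0.6 kcal/mol between the lowest and the highest value of the barrier in electronic energy above the separated molecules at B3LYP-D3(BJ)/def2-SVP in the gas phase in the series.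

Does anything else move from member to member? Start with the finished ring. In rising order of the reaction energy in electronic energy between the separate, relaxed molecules of the two sides at ωB97M-V/def2-TZVP//B3LYP-D3(BJ)/def2-SVP in the gas phase: the isopropyl member, -85.8 kcal/mol, and the 4-fluorophenyl member, -85.7 kcal/mol, and the phenyl member, -85.3 kcal/mol, about the same; the 4-nitrophenyl member, -83.1 kcal/mol.

Next comes the saddle point itself. By bond order is meant the Wiberg bond order in the IAO basis, by charge the IAO charge, at B3LYP-D3(BJ)/def2-SVP. The transition state is early in all four members. How long are the two forming bonds there? For the bond at the substituted carbon, in rising order of the length of C3-C1 at the transition state: the isopropyl member, 2.56 Å; the 4-fluorophenyl member, 2.61 Å, and the phenyl member, 2.61 Å, about the same; the 4-nitrophenyl member, 2.67 Å. At the methylene end, in rising order of the length of C5-C2 at the transition state: the 4-nitrophenyl member, 2.25 Å; the phenyl member, 2.31 Å, and the 4-fluorophenyl member, 2.32 Å, about the same; the isopropyl member, 2.44 Å. Within the 4-nitrophenyl member's own pair, C5-C2 at the transition state of the 4-nitrophenyl member, 2.25 Å, is shorter than C3-C1, 2.67 Å. The isopropyl member has its own pair too: C5-C2 at the transition state of the isopropyl member, 2.44 Å, is shorter than C3-C1, 2.56 Å, and C5-C2 and C3-C1 are about equally far along at the transition state of the isopropyl member.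

Last, how do the electrons sit on these carbons at the saddle point? Take C5, the carbon drawn with the formal negative charge: in rising order of the charge on C5 at the transition state: the isopropyl member, -0.31 e; the 4-fluorophenyl member, -0.25 e, and the phenyl member, -0.25 e, about the same; the 4-nitrophenyl member, -0.22 e. For the alkyne carbon that meets C3, the calculation finds a charge of -0.07 e on C1 at the transition state of the isopropyl member and a charge of -0.03 e on C1 at the transition state of the 4-nitrophenyl member. The remaining two members carry a charge of -0.05 e on C1 at the transition state of the 4-fluorophenyl member and a charge of -0.05 e on C1 at the transition state of the phenyl member.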